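The bonds to be made and broken, as you read them from `C/C(N)=[N+:9](/[O-:7])[CH3:1]>>C/C(N)=[N:9]/[O:7][CH3:1]`, are C1-O7, which forms, and C1-N9, which breaks. In this step, as in every member of its class, a carbon-oxygen bond forms and a carbon-nitrogen bond breaks; the members are steps that start from one molecule, all from a public data set and recomputed here. Of a structure only the changing bonds, and which of them have an atom in common, decide on membership; 10 non-hydrogen atoms is the largest member's size.

What is the starting molecule? It is a nitrone, and you read it best from N9. N9 carries a formal positive charge and has three neighbours: the methyl carbon C1 and O7, each by a single bond, and a carbon by a double bond. O7 is bonded to N9 alone and carries the formal negative charge. What sits on the double-bonded carbon? A methyl group and an amino group. And C1 itself? It bears three hydrogens, and N9 is its one other partner. Now look at the right-hand side of the arrow. Where has C1 gone? It has moved to the neighbouring atom O7, and what you have is an oxime ether: O7 bears C1 and N9, N9 bears O7 and its double bond to carbon, and neither atom has a formal charge.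

On geometries from B3LYP-D3(BJ)/def2-SVP throughout: electronic energies in the gas phase, with barriers from the minimum at the reactant end of the path. From B3LYP-D3(BJ)/def2-SVP to ωB97M-V/def2-TZVP this step's barrier goes from 68.9 kcal/mol to 67.7 kcal/mol: by -1.2 kcal/mol. Among the 145 steps of its class computed alike the median move is +0.6 kcal/mol; between -2.4 kcal/mol and +2.8 kcal/mol lie eight of ten: this step lies inside that span. The class's median move, +0.6 kcal/mol, is smaller than the allowance, so it is the allowance that counts; for a next step computed alike expect the barrier at ωB97M-V/def2-TZVP within 3.0 kcal/mol of its barrier at B3LYP-D3(BJ)/def2-SVP plus the class's median: in the class itself that held for eight of ten or more of the steps. This step's own barriers, 68.9 kcal/mol at B3LYP-D3(BJ)/def2-SVP and 67.7 kcal/mol at ωB97M-V/def2-TZVP, differ by 1.2 kcal/mol; once the median is added the distance is 1.8 kcal/mol (the sum: 69.5 kcal/mol): within the allowance; on this step the median added makes the miss larger, not smaller. The 145 steps counted include this step.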